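`COc1cc[n:3]cc1.Fc1ccc([CH2:6][Cl:1])cc1`

Let's read the two structures on the board exactly as they are drawn. One of them is a six-membered ring with N3 as its only nitrogen. N3 carries no substituent, and its two neighbours in the ring are carbons bearing hydrogen. A methoxy group sits on the ring carbon across from N3. In the other molecule you find C6, a methylene carbon. Besides its two hydrogens it carries Cl1 and a benzene ring, and that ring has a fluorine across from the point where C6 is attached. Only N3, C6 and Cl1 carry labels, and those are the atoms you will follow. Here is the step as drawn: `COc1cc[n:3]cc1.Fc1ccc([CH2:6][Cl:1])cc1>>COc1cc[n+:3]([CH2:6]c2ccc(F)cc2)cc1.[Cl-:1]`.

The step drawn here, read from left to right, is a Menshutkin-type alkylation of an azine at nitrogen by an alkyl halide.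

Now read across the arrow. N3-C6 forms and C6-Cl1 breaks, and those are the two bonds that change. On the right, N3 bears a positive formal charge and holds C6 as its new substituent, and Cl1 stands alone as a chloride anion. The methoxy group and the fluorine stay where they were drawn. Count the charges too: the left side is neutral, and the right side is a cation and an anion.

Now follow the path from the reactant end, and take a word on the numbers with you. Energies are given in electronic energy at B3LYP-D3(BJ)/ma-def2-SVP (with p functions on hydrogen) in a conductor-like polarizable continuum model of acetonitrile, unless something else is named, and a barrier is counted from the complex of the two partners; the geometries were optimised in that medium too. By bond order is meant the Wiberg bond order in the IAO basis, by charge the IAO charge.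

How long are N3-C6 and C6-Cl1 near the start of the stretch? In the calculation, 2% into the stretch of the path in which the bonds change, the electronic energy at B3LYP-D3(BJ)/ma-def2-SVP (with p functions on hydrogen) in a conductor-like polarizable continuum model of acetonitrile stands at 8.0 kcal/mol above the complex of the two partners; N3-C6 is 2.66 Å long (bond order 0.04), C6-Cl1 is 1.93 Å long (0.84).

C6 is the atom that the two changing bonds share.

Where does the transition state lie? The transition state comes at 38% of the stretch of the path in which the bonds change. Judged by how far the bond changes have come at the transition state, 38% on average (under 40% early, over 60% late), the transition state is early; the per cent of the stretch says where it lies on the way, which is another measure. The path runs in one stage.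

How high is the barrier? The calculation gives a barrier of 14.0 kcal/mol in electronic energy above the complex of the two partners at B3LYP-D3(BJ)/ma-def2-SVP (with p functions on hydrogen) in a conductor-like polarizable continuum model of acetonitrile. Beside that stands a barrier of 21.1 kcal/mol in electronic energy above the complex of the two partners at ωB97M-V/def2-TZVP//B3LYP-D3(BJ)/ma-def2-SVP (with p functions on hydrogen) in a conductor-like polarizable continuum model of acetonitrile.

Stay with C6 and look at its two bonds once more. How long are N3-C6 and C6-Cl1 towards the close of the stretch? On the computed path, 96% into the stretch of the path in which the bonds change, the electronic energy at B3LYP-D3(BJ)/ma-def2-SVP (with p functions on hydrogen) in a conductor-like polarizable continuum model of acetonitrile stands at 7.4 kcal/mol below the complex of the two partners; N3-C6 is 1.66 Å long (bond order 0.82), C6-Cl1 is 2.97 Å long (0.03). Note that at 96% of that stretch the path is not yet at its end: the energy there lies 14.4 kcal/mol above the minimum at the product end of the path. The calculation finds a -21.8 kcal/mol reaction energy in electronic energy between the minima at the two ends of the path at B3LYP-D3(BJ)/ma-def2-SVP (with p functions on hydrogen) in a conductor-like polarizable continuum model of acetonitrile.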